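`Clc1ccc(/[CH:3]=[S+:4]/[O-:8])cc1.C[C:7]#[CH:1]`

If the methyl group on the alkyne carbon C7 gives way to a bromine atom, what becomes of the barrier to closing the ring, and of the transition state at the top of it? The two members are `Clc1ccc(/[CH:3]=[S+:4]/[O-:8])cc1.C[C:7]#[CH:1]>>C[C:7]1=[CH:1][C@H:3](c2ccc(Cl)cc2)[S:4][O:8]1` and `Clc1ccc(/[CH:3]=[S+:4]/[O-:8])cc1.Br[C:7]#[CH:1]>>Clc1ccc([C@H:3]2[S:4][O:8][C:7](Br)=[CH:1]2)cc1`. Both start from `[O-:8]/[S+:4]=[CH:3]/c1ccc(Cl)cc1`, in which C3 is bonded to S4 and S4 to O8, and the alkyne brings C1 and C7. Two bonds form, C3-C1 and O8-C7, while C3-S4 drops to a single bond and C1-C7 drops from a triple to a double bond. C3, S4, O8, C7 and C1 end up in a five-membered ring. Only the group on C7 differs. C7 gains a bond to O8. The group sits directly on that reacting atom, and its neighbour C1 gains the other new bond, to C3.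

Does the barrier shift with the group, and in which direction? What does the transition state show at O8-C7, the bond that ends on the substituted carbon, and at C3-C1, the bond that begins one atom away? Where does each member end up?

Barriers are counted from the separated molecules; unless something else is named they are given in electronic energy, in the gas phase, at ωB97M-V/def2-TZVP//B3LYP-D3(BJ)/def2-SVP. The calculation gives an 18.3 kcal/mol barrier in electronic energy above the separated molecules at ωB97M-V/def2-TZVP//B3LYP-D3(BJ)/def2-SVP in the gas phase for the methyl member. Next to it stands a 19.3 kcal/mol barrier in electronic energy above the separated molecules at ωB97M-V/def2-TZVP//B3LYP-D3(BJ)/def2-SVP in the gas phase for the bromo member. The barrier in electronic energy above the separated molecules at ωB97M-V/def2-TZVP//B3LYP-D3(BJ)/def2-SVP in the gas phase of the bromo member lies 1.1 kcal/mol above that of the methyl member.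

How do the two transition states stand on the path? The transition state is early in both members. By bond order is meant the Wiberg bond order in the IAO basis, by charge the IAO charge, at B3LYP-D3(BJ)/def2-SVP. Start at the substituted carbon, one end of O8-C7. In the calculation, the charge on C7 at the transition state of the methyl member, 0.07 e, is more positive than that at the transition state of the bromo member, -0.10 e. At the other end of that bond, the charge on O8 at the transition state of the methyl member, -0.73 e, is more negative than that at the transition state of the bromo member, -0.70 e. And the progress of the two new bonds, with the charges on the carbons C3 and C1? The two members are about the same in the share of its change in bond order that C3-C1 has made, the share of its change in bond order that O8-C7 has made, the charge on C3 and the charge on C1, all at the transition state.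

For the closed ring, the reaction energy in electronic energy between the separate, relaxed molecules of the two sides at ωB97M-V/def2-TZVP//B3LYP-D3(BJ)/def2-SVP in the gas phase for the methyl member, -53.5 kcal/mol, is higher than that for the bromo member, -56.7 kcal/mol. Last, for the method behind the geometries, the barrier in electronic energy above the separated molecules at B3LYP-D3(BJ)/def2-SVP in the gas phase for the methyl member, 9.6 kcal/mol, is lower than that for the bromo member, 10.8 kcal/mol.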